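Which bonds change in the step `COC(=O)[N-:8]/[N+:3](C)=[N:7]/C.C1C[CH:2]=[CH:4]O1>>COC(=O)[N:8]1[N:3](C)[N:7](C)[C@H:4]2OCC[C@@H:2]12`, and how high is its barrier? In `COC(=O)[N-:8]/[N+:3](C)=[N:7]/C` the terminal nitrogen N8 bears a methoxycarbonyl group and the formal negative charge, the central nitrogen N3 bears a methyl group and the formal positive charge, and the other terminal nitrogen N7 bears a second methyl group. N3 and N7 are joined by a double bond, N8 and N3 by a single bond. In `C1C[CH:2]=[CH:4]O1` a five-membered ring holds four carbon atoms and one oxygen atom, with a double bond between C4 and C2. C4 carries the ring oxygen and one hydrogen; C2 carries a ring methylene group and one hydrogen. The step drawn here, read from left to right, is a 1,3-dipolar cycloaddition of an azimine to an alkene.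

The nitrogen chain N8, N3, N7 offers its two ends, and the alkene offers C2 and C4. N7 attaches to C4, the carbon bearing the ring oxygen, in the new bond N7-C4. N8 attaches to C2 in the new bond N8-C2. Two bonds form and none breaks. N7-N3 drops to a single bond, and C4-C2 drops to a single bond. The product `COC(=O)[N:8]1[N:3](C)[N:7](C)[C@H:4]2OCC[C@@H:2]12` holds a new five-membered ring of N8, N3, N7, C4 and C2, which shares the bond between C4 and C2 with the oxygen ring. The formal charges on N8 and N3 are gone. C4 now bears the ring oxygen, N7, C2 and one hydrogen, and C2 bears N8, C4, the ring methylene group and one hydrogen; both are stereocentres as drawn.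

Geometries from B3LYP-D3(BJ)/def2-SVP; on them electronic energies in the gas phase, barriers from the separated molecules. The path computed for this step runs through the endo saddle point. Between B3LYP-D3(BJ)/def2-SVP and B3LYP-D3(BJ)/def2-TZVP this step's barrier moves by +7.0 kcal/mol: from 4.0 kcal/mol to 11.0 kcal/mol. Of its class 162 steps are computed alike: for them that move has a median of +6.4 kcal/mol, and eight of ten lie between +4.5 kcal/mol and +7.8 kcal/mol: this step lies inside that span. What to allow for on a next step of this class computed alike: 1.9 kcal/mol around the barrier at B3LYP-D3(BJ)/def2-SVP with the class's median added, as in eight of ten or more of these steps. This step's own sum, 10.4 kcal/mol, misses its barrier at B3LYP-D3(BJ)/def2-TZVP by 0.6 kcal/mol: within the allowance; with nothing added the two barriers lie 7.0 kcal/mol apart; this step is one of the 162 steps counted.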